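`C[C@H]1Cc2noc(Cc3ccccc3)c2[C:1](=[O:6])C1.[FeH2:3]<-1<-2(<-[C-]#[O+])<-[NH:4](CC[P:8]2(C(C)C)C(C)C)CC[P:9]1(C(C)C)C(C)C`

The organic partner is a ketone: O6 sits on C1, in a six-membered carbocycle with a methyl group, and C1 is bonded directly to a fused isoxazole ring with a benzyl group. Here is the step, ketone and iron pincer complex together: `C[C@H]1Cc2noc(Cc3ccccc3)c2[C:1](=[O:6])C1.[FeH2:3]<-1<-2(<-[C-]#[O+])<-[NH:4](CC[P:8]2(C(C)C)C(C)C)CC[P:9]1(C(C)C)C(C)C>>C[C@H]1Cc2noc(Cc3ccccc3)c2[C@@H:1]([O-:6])C1.[FeH+:3]<-1<-2(<-[C-]#[O+])<-[NH:4](CC[P:9]1(C(C)C)C(C)C)CC[P:8]2(C(C)C)C(C)C`. The step is the shift of a hydride from a pincer complex of iron to a carbonyl group, as far as the ion pair. The two drawn molecules form one complex at the start. Both geometries and energies were taken from the neural network potential OrbMol v2. At the start Fe3 bears carbon monoxide and an amine pincer with two diisopropylphosphino arms, and it also holds the hydrides H3a and H3b, while H4 sits on N4. This is a single step of the cycle, from a complex treated as already formed. The complex was taken as a singlet throughout. By the drawing, C1-H3b forms, and Fe3-H3b breaks.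

The forecaster was given the drawing, the kind of step, the method and a note on the starting form, and no number. The forecaster read the iron as electron-rich, with two hydrides, two strongly donating phosphino arms and a neutral amine set against one withdrawing carbon monoxide, and took H3b to be very hydridic and ready to leave. The forecaster judged that H4 could grip O6 through a hydrogen bond, polarising the carbonyl and stabilising the growing alkoxide, and reasoned that this pointed to an outer-sphere transfer with an easy climb. Against that, C1 seemed a somewhat deactivated electrophile, conjugated with the electron-rich isoxazole and hindered by its neighbouring ring, and the hydrogen-bonded start offered no extra help. Separating charge in the gas phase looked costly, but the forecaster counted on the remaining hydride to support the iron cation, on H4 to hold the alkoxide tightly and on the new C1-H3b bond to offset the lost pi bond. The forecaster reasoned that a mildly uphill step with a strong hydride donor suggested a saddle point central to slightly early, with H3b still well away from C1 and only moderately stretched from Fe3.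

OrbMol v2 aims to copy ωB97M-V/def2-TZVPD; a small network taught at that level on similar steps corrected its electronic energies. Zero-point energy is not part of the electronic energies, while a hydrogen moves in this step. The measure is gas-phase electronic energy, from the first minimum. The step needs a climb of 13.4 kcal/mol to the saddle point. The start is one located arrangement of the partners, in one conformer, which need not be the lowest. The step ends 7.0 kcal/mol above its start. The guess for the barrier, 10.0 kcal/mol, came out 3.4 kcal/mol too low. On end minus start the forecaster named 4.0 kcal/mol, which is 3.0 kcal/mol too low.

C1-H3b stands at 1.58 Å in the transition state, and Fe3-H3b is 1.69 Å at the saddle. On C1-H3b in the transition structure the forecaster gave 1.60 Å, which is 0.02 Å too long. The guess for Fe3-H3b at the saddle point, 1.68 Å, was 0.01 Å too short. O6···H4 is 1.72 Å at the saddle, and at the transition state N4-H4 measures 1.04 Å. At the saddle point O6-C1 comes to 1.26 Å. Fe3-H3a reads 1.53 Å in the transition state, and Fe3-N4 is 2.07 Å at the saddle. Fe3-P8 reads 2.23 Å at the transition state, and at the transition state Fe3-P9 reads 2.21 Å. At the end H4 is still on N4 and holds O6, and the two ions lie together as a pair. At the end H3b still bridges to Fe3, a contact that is not drawn. Bond lengths at the start and the end are left out, as too few were checked.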